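In `CCOC(=O)c1cc(C)[c:1]([N:9]=[N+:8]=[N-:2])[n:6]c1>>CCOC(=O)c1cc(C)[c:1]2[n:6](c1)[n:2][n:8][n:9]2` one bond has to be made, N6-N2, and none is drawn as broken. The six-membered ring holds N6 as its ring nitrogen, and C1, its neighbour, carries a chain of three nitrogens in the order N9, N8, N2. N2 is the free end of that chain. When N2 reaches back to N6, a five-membered ring closes through C1, N9, N8, N2 and N6, and this new ring shares C1 and N6 with the six-membered ring. C1-N9 gains double-bond character. As drawn, N8 bears a formal plus charge and N2 a formal minus charge in the reactant, and the product is drawn with neither. N6 has two bonded neighbours in the reactant and three in the product. The ester group and the methyl group stay outside the bonds that change.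

As drawn, from left to right, this step is an azide-tetrazole ring closure.

Where does the path between these two structures come from? The saddle point and the minima on both sides were optimised at B3LYP-D3(BJ)/def2-SVP, and every other level here is a single point on those geometries.

That leaves three questions open. What does each of the other levels do to the barrier of this one saddle point? How high is the barrier at each level? And how do the two ends of the step stand against each other in energy?

Unless something else is named, an energy here is an electronic energy at B3LYP-D3(BJ)/def2-SVP in the gas phase and a barrier is counted from the reactant at its lowest located minimum.

Take the shifts, beginning with the dispersion term. At B3LYP-D3(BJ)/def2-SVP, in electronic energy, the D3(BJ) dispersion term moves the barrier, counted from the reactant at its lowest located minimum, by 0.6 kcal/mol: the two values count as about the same.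

Then a second functional enters, on the same basis set. Set against B3LYP-D3(BJ)/def2-SVP, ωB97X-D/def2-SVP//B3LYP-D3(BJ)/def2-SVP raises the barrier, counted from the reactant at its lowest located minimum, by 1.5 kcal/mol; both barriers are in electronic energy in the gas phase.

Then comes a level that differs in functional and in basis set. Set against B3LYP-D3(BJ)/def2-SVP, M06-2X/def2-TZVP//B3LYP-D3(BJ)/def2-SVP raises the barrier, counted from the reactant at its lowest located minimum, by 3.3 kcal/mol; both barriers are in electronic energy in the gas phase.

Now the barriers themselves, in the same order of levels. Closing the ring from the optimised reactant takes a 19.8 kcal/mol barrier in electronic energy above the reactant at its lowest located minimum at B3LYP-D3(BJ)/def2-SVP in the gas phase. The next entry is a 20.4 kcal/mol barrier in electronic energy above the reactant at its lowest located minimum at B3LYP/def2-SVP//B3LYP-D3(BJ)/def2-SVP in the gas phase. Then comes a 21.3 kcal/mol barrier in electronic energy above the reactant at its lowest located minimum at ωB97X-D/def2-SVP//B3LYP-D3(BJ)/def2-SVP in the gas phase. The closing entry is a 23.1 kcal/mol barrier in electronic energy above the reactant at its lowest located minimum at M06-2X/def2-TZVP//B3LYP-D3(BJ)/def2-SVP in the gas phase.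

What remains is the balance between the open chain and the closed ring. The calculation assigns the step a 1.0 kcal/mol reaction energy in electronic energy between the reactant and the product, each at its lowest located minimum at B3LYP-D3(BJ)/def2-SVP in the gas phase. Next stands a 1.6 kcal/mol reaction energy in electronic energy between the reactant and the product, each at its lowest located minimum at B3LYP/def2-SVP//B3LYP-D3(BJ)/def2-SVP in the gas phase. Then comes a -3.3 kcal/mol reaction energy in electronic energy between the reactant and the product, each at its lowest located minimum at ωB97X-D/def2-SVP//B3LYP-D3(BJ)/def2-SVP in the gas phase. The row closes with a -2.4 kcal/mol reaction energy in electronic energy between the reactant and the product, each at its lowest located minimum at M06-2X/def2-TZVP//B3LYP-D3(BJ)/def2-SVP in the gas phase.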